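Groups on the reacting atoms, from the reaction as drawn: `[Cl:4][C:5][Cl:7].COC(OC)[C:9]#[C:6]c1ccccc1>>COC(OC)[C:9]1=[C:6](c2ccccc2)[C@:5]1([Cl:4])[Cl:7]`. C5 carries Cl4 and Cl7 and nothing else: two bonds, no formal charge, so this partner is dichlorocarbene. On the other partner the reacting atoms are the two carbons of the triple bond, C9 and C6. C6 has the phenyl group directly attached. C9 has the dimethoxymethyl group, an acetal carbon with two methoxy groups and one hydrogen. Neither alkyne carbon has a hydrogen of its own. The two ends carry different groups, so C9 and C6 are not interchangeable, whereas Cl4 and Cl7 are.

What has to change? Going through the two sides atom by atom, every atom on the left is there on the right, so this is an addition, and no hydrogen moves. The product, `COC(OC)[C:9]1=[C:6](c2ccccc2)[C:5]1([Cl:4])[Cl:7]`, holds a three-membered carbon ring with one double bond in it, a cyclopropene. Two bonds form and none breaks as drawn. C5-C9 forms and C5-C6 forms, so C5 has four bonds on the right, where it had two on the left. It is the saturated corner of the ring and still holds Cl4 and Cl7. C9-C6 is triple on the left and double on the right, and it stays in the ring as its one multiple bond. Each alkyne carbon gets one new bond, and both new bonds go to the same atom, so a single carbon closes the ring. The substituents stay where they are: the phenyl group on C6, the dimethoxymethyl group on C9, with its carbon-oxygen bonds drawn the same on both sides.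

Each number in a solvent rests on single points at the gas-phase geometries, in electronic energy at B3LYP-D3(BJ)/def2-SVP, and is set against the gas phase; the barrier is counted from the complex of the two partners; up to 0.5 kcal/mol counts as about the same. For this addition the calculation finds a barrier of 3.1 kcal/mol in the gas phase. In the conductor-like model acetonitrile raises the barrier by 0.6 kcal/mol and toluene raises it by 0.3 kcal/mol: the second counts as about the same as in the gas phase. In SMD acetonitrile raises the barrier by 0.1 kcal/mol and toluene lowers it by 0.3 kcal/mol: both count as about the same as in the gas phase. Between the conductor-like model and SMD the barrier differs most for toluene: by 0.6 kcal/mol, SMD's being the lower. Charges are IAO charges. The labelled atoms are the carbene carbon C5 with its chlorines Cl4 and Cl7, and the alkyne carbons C9 and C6: C5-C9 and C5-C6 form, and C9-C6 is triple on the reactant side and double on the product side as drawn. Signs aside, the labelled atoms bear 0.18 e less charge at the transition state than at the reactant end of the path. Of every 100 steps computed alike whose labelled atoms bear over 0.10 e less charge, signs aside, at the transition state, acetonitrile in the conductor-like model lowers the barrier in 31, leaves it about the same in 35 and raises it in 34: this step is one of the 34 with the higher barrier; in SMD acetonitrile leaves this step's barrier about the same.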